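Seeing the two carbon arms on one nitrogen, the forecaster pictured a hydroxyl group handed from one arm to the other in a single four-atom ring. The forecaster reasoned that the nitrogen lone pair would push the oxygen off the hydroxymethyl carbon. It reasoned that the same oxygen would bond to the other carbon as that carbon let go of nitrogen.

What I can read off the structures myself: the reactant is `C[N:2]([CH2:8][OH:3])[C@@H:7](C)O`, and the products are `C[CH:7](O)[OH:3]` and `C[N:2]=[CH2:8]`. N2 carries both C8 and C7, and O3 sits on C8. Between reactant and products, C7-O3 forms, C7-N2 breaks and C8-O3 breaks. C8-N2 rises to a double bond. The ring of reacting atoms is N2, C8, O3, C7, four atoms.

On the barrier, the forecaster argued that a four-atom ring should be costly, since the oxygen would have to serve as leaving group at one carbon and as nucleophile at the other. The forecaster thought the groups present would moderate the charge separation. It reasoned that the nitrogen lone pair would support the hydroxymethyl carbon, and that the hydroxyl and methyl groups on the other carbon would stabilise positive character there. The forecaster concluded that the partial charges would stay small, so the barrier should sit above that of ordinary additions but outside the extreme range.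

On the geometry, the forecaster expected a central transition state with both breaking bonds stretched. It expected the carbon-nitrogen bond to be the longer of the two, because it thought that bond the weaker and more polarizable one and its carbon the better cation-like site.

Now the saddle point. The calculation gives 2.32 Å for C7-O3 and 2.61 Å for C7-N2 and 1.58 Å for C8-O3 at the transition state. A note on definitions for later: the charges are IAO charges and the bond orders are of Wiberg's kind, in the IAO basis, at B3LYP-D3(BJ)/def2-SVP on the data set's geometries. With that, the calculation gives a C7-N2 bond order of 0.24 at the transition state and a C8-O3 bond order of 0.72. On how far each has come: C7-N2 stands at 76% of its change in bond order, and C8-O3 stands at 26% of its change in bond order. For the new bond, C7-O3 stands at 23% of its change in bond order. Over the set, on average the three forming and breaking bonds stand at 42% of their change in bond order. The charges the calculation gives are 0.26 e on C7 and 0.04 e on C8.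

Then the energies, with the convention noted: barriers are counted from the reactant as the data set optimised it on its own; unless something else is named they are given in electronic energy, in the gas phase, at B3LYP-D3/TZVP. The saddle point and the energies, at B3LYP-D3/TZVP, come from the RGD1 data set, which assigned the saddle point to this reaction with a trained classifier and reports no path followed from it at a DFT level; ours, on the data set's geometries, are the bond orders and charges, at B3LYP-D3(BJ)/def2-SVP. The calculation gives a 73.0 kcal/mol barrier in electronic energy at B3LYP-D3/TZVP in the gas phase (above the reactant as the data set optimised it on its own). For the two sides it gives an 11.4 kcal/mol reaction energy in electronic energy at B3LYP-D3/TZVP in the gas phase (between the molecules of the two sides, each as the data set optimised it on its own). The way back has a 61.6 kcal/mol reverse barrier in electronic energy at B3LYP-D3/TZVP in the gas phase (above the separate products, each as the data set optimised it on its own).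

Item by item. On the look of the transition state: the blind forecast that the transition state would be central holds: the transition state is central. On the carbon-nitrogen length: the blind forecast of 2.05 Å for C7-N2 at the transition state was 0.56 Å too short. On the carbon-oxygen length at the hydroxymethyl arm: the forecast of 1.95 Å for C8-O3 was 0.37 Å too long. On the height: the blind forecast of 48.0 kcal/mol for the barrier in electronic energy at B3LYP-D3/TZVP in the gas phase (above the reactant as the data set optimised it on its own) was 25.0 kcal/mol too low.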